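Student: If somebody looks only at the drawn structures of this fragmentation, what can they say about the saddle point, and how does that compare with the calculation?

Let us begin with what the forecaster could see. It had the reactant `[H]/N=[CH:9]\[C:7](=O)[NH2:1]` and the two products `O=[C:7]=[NH:1]` and `N=[CH2:9]`. It was also told which bonds change, and it knew the method and the medium. It saw no energy, no length and no bond order from the calculation.

Read the structures yourself before we go on. In the reactant, C7 carries an oxygen, the amino nitrogen N1 and the imine carbon C9. H1 is one of the hydrogens on N1. In the products, the former H1 is bonded to C9, and the two carbons belong to different molecules. So C9-H1 forms, N1-H1 breaks and C7-C9 breaks. The reacting atoms N1, H1, C9 and C7 form a ring of four atoms at the transition state.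

Now the forecaster's reasoning. The forecaster argued that a hydrogen bridging two atoms across so small a ring would have poor orbital overlap. It reasoned that this should make the barrier high. The forecaster thought that C9 would take on carbanion-like character as its bond to C7 stretches, and that the neighbouring imine nitrogen would give only inductive help. It expected some compensation from the cumulated bonding that the acyl part acquires. For the geometry, the forecaster pictured the carbon-carbon bond as substantially stretched. It expected the hydrogen to sit roughly between its two partners. The forecaster judged that the hydrogen would be somewhat beyond the middle of its transfer. From these points and from an energy balance that it expected to be unfavourable, the forecaster concluded that the transition state would be late.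

The energies are electronic energies at B3LYP-D3/TZVP in the gas phase, each side as the set optimised it, each molecule on its own: the energies and the saddle point come from the RGD1 data set, which assigned the saddle point to this reaction with a trained classifier and reports no path followed from it at a DFT level. Ours are the bond orders (Wiberg, IAO basis) and the IAO charges, at B3LYP-D3(BJ)/def2-SVP on the set's geometries.

We take the geometry of the four-membered ring before the energies. For the breaking bond to hydrogen, the optimised saddle point has N1-H1 measuring 1.34 Å at the transition state. The forecast of 1.30 Å for N1-H1 was 0.04 Å too short, which counts as a hit. The partner bond in the same ring is the new one, with C9-H1 measuring 1.37 Å. Next comes the bond between the two carbons, where the calculation finds C7-C9 measuring 1.94 Å. On this distance, the forecast of 1.95 Å for C7-C9 was 0.01 Å too long, which counts as a hit.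

Lengths are one measure, and bond orders are another. Bond by bond: C9-H1 has made 41% of its change in bond order, N1-H1 has made 60% of its change in bond order, and C7-C9 has made 55% of its change in bond order. On average the three forming and breaking bonds stand at 52% of their change in bond order. As for where the saddle point stands between the two sides, the blind forecast that the transition state would be late does not hold: the transition state is central.

The energies remain. Between the reactant and the two products the computed balance is a reaction energy that comes to 17.4 kcal/mol. For the way back, the calculation yields a reverse barrier of 66.9 kcal/mol above the separate products. In the forward direction the saddle point corresponds to a barrier of 84.4 kcal/mol above the reactant. The blind forecast of 72.0 kcal/mol for the barrier was 12.4 kcal/mol too low.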